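Note to self, reading the drawing: `CCC[N+:2]([BH3-:1])=[CH2:4]>>CCC[N:2]([BH2:1])[CH3:4]`. N2 carries a propyl chain, the boron B1 and the methylene end C4, which is joined to N2 by a double bond. B1 holds three hydrogens, one of them named H1. As drawn, from left to right, this step is a hydride shift from boron to carbon in the Lewis adduct of a borane and an imine. The step starts from the Lewis adduct of the borane and the imine, and the B-N bond stays; the saddle point and the path are computed here for that adduct alone, in the gas phase. On the left, N2 bears a formal plus charge and B1 a formal minus charge; on the right, both atoms are drawn neutral. The new bond is H1-C4, and B1-H1 breaks: H1 passes from B1 to C4, and these two atoms are linked through N2. C4-N2 drops to a single bond. In the product, C4 is a methyl group on N2, and B1 holds two hydrogens. The level is B3LYP-D3(BJ)/def2-SVP throughout, and the kind of energy is electronic; as its zero a barrier has the reactant at its lowest located minimum; no structure was relaxed in a solvent model: each such model acts on the gas-phase geometries as they are. From the gas phase to a conductor-like polarizable continuum model of acetonitrile this step's barrier goes from 30.3 kcal/mol to 33.2 kcal/mol: a change of +2.9 kcal/mol. Looking at all 108 counted steps of this class, the shifts centre on a median of +2.7 kcal/mol, with eight of ten inside +1.9 kcal/mol to +3.3 kcal/mol; this step belongs to those counted and lies within that span. As for a further step of this class, add 2.7 kcal/mol to its barrier in the gas phase to estimate the one in the conductor-like model of acetonitrile; that estimate has a margin of 0.8 kcal/mol, the span's greatest distance from the median; that margin is on the change of medium alone. With this step's own numbers the rule reads 30.3 kcal/mol plus 2.7 kcal/mol, or 33.0 kcal/mol; the barrier computed in the conductor-like model of acetonitrile is 33.2 kcal/mol, a distance of 0.2 kcal/mol, inside the margin; without the 2.7 kcal/mol of the rule the gap is 2.9 kcal/mol.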